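In `CC(=O)[N-:9][N+:4](C)=[CH2:3].COC[CH:8]=[CH2:7]>>COC[C@H:8]1[N:9](C(C)=O)[N:4](C)[CH2:3][CH2:7]1`, the bonds to be made are C3-C7 and N9-C8. None is broken outright: C3-N4 drops to a single bond, and C7-C8 drops to a single bond.

The step drawn here, read from left to right, is a 1,3-dipolar cycloaddition of an azomethine imine to an alkene.

What is the three-atom partner? It is a chain of C3, N4 and N9. C3 is a methylene end, joined by a double bond to N4. N4 carries a methyl group and the formal positive charge. N9 is joined to N4 by a single bond, and it carries an acetyl group and the formal negative charge.

What is the two-atom partner? It is allyl methyl ether, with its double bond between C7 and C8. C7 is the terminal methylene carbon and bears no substituent. C8 bears one hydrogen and the methoxymethyl group.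

Which end meets which? As drawn, the methylene end C3 bonds to the methylene end C7, and the acetyl-bearing nitrogen N9 bonds to the substituted carbon C8. Each end of the chain takes one new bond, and N4 in the middle takes none. The nitrogen-nitrogen bond stays a single bond on both sides of the arrow.

What is new in the product? A five-membered ring of C3, N4, N9, C8 and C7 has closed, a pyrazolidine with its two nitrogens adjacent, and both formal charges are gone. C8 is now a stereocentre, drawn as one configuration, and its methoxymethyl group stands on the ring carbon next to the acetyl-bearing N9.

Gas phase, electronic energies, barriers from the separated molecules; the geometries come from B3LYP-D3(BJ)/def2-SVP. This step's numbers are for its exo transition state, which lies above the endo one. The barrier of this step: 5.4 kcal/mol at B3LYP-D3(BJ)/def2-SVP; 9.5 kcal/mol at B3LYP-D3(BJ)/def2-TZVP; the move, +4.1 kcal/mol. Its class, 95 steps computed alike, has a median of +4.2 kcal/mol for that change, with eight of ten from +3.5 kcal/mol to +5.0 kcal/mol: this step lies inside that span. A next step of this class computed alike: its barrier at B3LYP-D3(BJ)/def2-SVP plus the class's median, give or take 0.8 kcal/mol, is what to expect at B3LYP-D3(BJ)/def2-TZVP: it held in eight of ten or more of these steps. This step's own sum, 9.6 kcal/mol, misses its barrier at B3LYP-D3(BJ)/def2-TZVP by 0.1 kcal/mol: within the allowance.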